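The reactant `C[CH:3]1[N:2]=[N:9][C:6](N)=[C:5]1N` is a five-membered ring made of three carbon atoms and two nitrogen atoms. C3 is the only saturated ring atom; it carries a methyl group and a hydrogen, and it is bonded to N2 on one side and to C5 on the other. N2 is doubly bonded to N9, which in turn is attached to C6. C5 and C6 share the ring's carbon-carbon double bond, and each of them bears an amino group. The product `C/[CH:3]=[C:5](\N)[C:6](N)=[N+:9]=[N-:2]` is an open chain with a formal positive charge on N9 and a formal negative charge on N2. Only one bond is cut on the way: C3-N2 breaks. In the drawn structures C3-C5 and C6-N9 rise to double bonds and C6-C5 drops to a single bond, so the methyl-bearing carbon ends as one terminus of an alkene and C6 ends as the carbon that carries the two nitrogen atoms.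

From the structures alone, a forecaster expected a single continuous event. The forecaster reasoned that no second bond is broken or formed, so the reorganisation of the pi electrons should simply accompany the stretching of the carbon-nitrogen bond. The forecaster thought that the two amino groups and the methyl group would ease the opening, but it reasoned that cutting a carbon-nitrogen sigma bond should still cost energy until conjugation in the chain is recovered. The forecaster argued that this recovery would come only once the bond is largely gone, so the saddle point should look like the open chain.

To follow the opening, two conventions are needed: barriers are counted from the minimum at the reactant end of the path; unless something else is named they are given in electronic energy, in the gas phase, at B3LYP-D3(BJ)/def2-SVP, and charges are IAO charges and bond orders are Wiberg bond orders in the IAO basis. The quantity to watch is the separation between the methyl-bearing carbon and its nitrogen neighbour. On the reactant side of the path, at 25% of the stretch of the path in which the bonds change the electronic energy at B3LYP-D3(BJ)/def2-SVP in the gas phase is 21.4 kcal/mol above the minimum at the reactant end of the path, with C3-N2 at 1.85 Å (bond order 0.77). The next question is where the top of the profile lies, and the calculation answers that the transition state comes at 65% of the stretch of the path in which the bonds change. On the position of the saddle point, the blind forecast that the transition state would be late holds: judged by how far the bond changes have come, the transition state is late. The height of that point is a barrier in electronic energy above the minimum at the reactant end of the path at B3LYP-D3(BJ)/def2-SVP in the gas phase that comes to 31.1 kcal/mol. A single-point energy on the same geometries yields a barrier in electronic energy above the minimum at the reactant end of the path at ωB97M-V/def2-TZVP//B3LYP-D3(BJ)/def2-SVP in the gas phase that comes to 39.8 kcal/mol. As to the height, the blind forecast of 30.0 kcal/mol for the barrier in electronic energy above the minimum at the reactant end of the path at B3LYP-D3(BJ)/def2-SVP in the gas phase lies 1.1 kcal/mol under the calculated value and counts as a hit. What remains is the product side, where the ring atoms have come apart: at 98% of the stretch of the path in which the bonds change the electronic energy at B3LYP-D3(BJ)/def2-SVP in the gas phase is 26.3 kcal/mol above the minimum at the reactant end of the path, with C3-N2 at 2.75 Å (bond order 0.11). The blind forecast that the path would run in one stage holds: the path has a single stage.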